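A: The step as drawn is `c1(C(F)(F)F)cn([C@H]2[C@H]([C@@H]([C@H](O2)CO)O)O)c([nH:4][c:5]1=[O:8])=O.C[OH:6]>>FC(F)(c1[c:5]([OH:8])[n:4]c(=O)n([C@@H]2O[C@H](CO)[C@@H](O)[C@@H]2O)c1)F.C[OH:6]`. The forecaster reasoned that both protons would shift in a single concerted step. H4 should move from N4 onto O6 while H6 should move from O6 onto O8.

B: What did it have to go on?

A: The forecaster had the drawings, the bonds that change, the method and what was asked, but no number.

B: What arrangement did it have in mind?

A: The forecaster pictured a cycle of N4, H4, O6, H6, O8 and C5. It expected methanol to lower the barrier greatly, set against the four-membered arrangement of an unassisted shift.

B: What would make the step climb at all?

A: The forecaster argued that the ring would give up a stable amide-like carbonyl. It also thought the contacts between the two molecules would be compressed at the saddle point.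

B: And the trifluoromethyl group next to C5?

A: The forecaster reasoned that this group would make the N4 hydrogen more acidic and O8 less basic. Those effects should partly cancel.

B: What about the thermal terms?

A: Loss of zero-point energy in the two moving hydrogens should lower the electronic barrier. The tight cycle should cost a little entropy and add a small part back. The forecaster inferred its free energy barrier from those terms.

B: Where did it put H6?

A: The forecaster argued that an oxonium-like methanol and a deprotonated ring would cost much less than methoxide and a protonated ring. Methanol should therefore keep H6 shared until it receives H4. It reasoned that an uphill step would pull the saddle point towards the product and would advance O8-H6. The weak basicity of O8 should hold that bond back. The forecaster concluded that H6 would sit nearly central, slightly closer to O6.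

B: Now the calculation.

A: The drawing shows a proton shift from a nitrogen to the oxygen of the carbonyl group beside it, with methanol carrying the proton. Energies and coordinates were computed with a neural network potential named OrbMol v2. The potential imitates ωB97M-V/def2-TZVPD. A small network taught on like steps at the potential's target DFT level corrected the electronic energies. For the energies, the zero is the complex of both partners, with gas-phase free energy (low modes treated after Grimme, 298 K, 1 atm).

B: How do the two sides compare, and how high is the climb?

A: For the balance of the step, the calculation yields an energy change of 7.7 kcal/mol from the first minimum to the last, where the products remain together as one complex. The climb comes out as a barrier of 14.4 kcal/mol. The blind guess of 18.0 kcal/mol for the barrier lies 3.6 kcal/mol over the calculated value. The barrier counts from a single conformer and arrangement of the partners, and a lower one is not ruled out.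

B: Which lengths describe H4?

A: On the nitrogen side there is an N4-H4 distance of 1.03 Å at the reactant end of the path and an N4-H4 distance of 1.45 Å in the transition structure. On the methanol side there is an H4-O6 distance of 0.97 Å at the path's product end and an H4-O6 distance of 1.10 Å in the transition state.

B: And the bond orders?

A: Bond orders are of Wiberg's kind, from GFN2-xTB. The saddle point shows N4-H4 with a bond order of 0.24 at the saddle and H4-O6 with a bond order of 0.60. In the ring stand C5-N4 with a bond order of 1.30 and O8-C5 with a bond order of 1.45. Around H6 stand O8-H6 with a bond order of 0.26 and H6-O6 with a bond order of 0.56.

B: Now the lengths around H6, with the new bond on O8.

A: That bond shows O8-H6 of length 1.00 Å at the product end of the path and an O8-H6 distance of 1.36 Å in the transition state. The forecast of 1.23 Å for O8-H6 is 0.13 Å shorter than the calculated value.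

B: And the methanol bond to H6?

A: Here the calculation returns H6-O6 at 0.97 Å at the path's reactant end and an H6-O6 distance of 1.11 Å at the transition state. The guess of 1.20 Å for H6-O6 is 0.09 Å longer than the calculated value. The thermal terms stem from the uncorrected potential.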